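In `C/[CH:1]=[C:5](\C)[C:8](O)(O)[OH:6]>>C[CH:1]1[C:5](C)([OH:6])[C:8]1(O)O`, a double bond joins C1 and C5; C1 bears a methyl group and a hydrogen, C5 bears a second methyl group, and C8, bonded to C5, bears three hydroxyl groups, one of them the group of O6. A carbon-carbon bond forms, a carbon-oxygen bond forms, a carbon-oxygen bond breaks and a carbon-carbon double bond becomes a single bond: this pattern the step shares with the other members of its class, steps that start from one molecule, all from a public data set, all recomputed alike. Membership goes by the changing bonds and by which of them share an atom, not by what else the molecule bears; the largest member has 10 non-hydrogen atoms.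

What is the reactant? It is an open-chain alkene, with a carbon next to the double bond that has oxygen on three of its four bonds.

Which bonds change, and between which atoms? The hydroxyl group of O6 passes from C8 to C5: C8-O6 breaks and C5-O6 forms, and O6 keeps its hydrogen. C8-C1 is a new bond, reaching from C8 to the carbon of the double bond that carries the hydrogen, and C5-C1 drops to a single bond in the same step. At the saddle point the reacting atoms C1, C5, O6 and C8 form a ring of four atoms.

What is new in the product? `C[CH:1]1[C:5](C)([OH:6])[C:8]1(O)O` is a cyclopropane, its ring made of C1, C5 and C8. C5 now bears O6 as a hydroxyl group next to its methyl group, and C8 bears two hydroxyl groups.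

Counted from the minimum at the reactant end of the path: electronic energies, gas phase, geometries from B3LYP-D3(BJ)/def2-SVP throughout. This step's barrier is 76.6 kcal/mol at B3LYP-D3(BJ)/def2-SVP and 78.9 kcal/mol at ωB97M-V/def2-TZVP: it moves by +2.3 kcal/mol. Of its class 125 steps are computed alike: for them that move has a median of +0.1 kcal/mol, and eight of ten lie between -1.9 kcal/mol and +3.1 kcal/mol: this step lies inside that span. In the median the class hardly moves, by +0.1 kcal/mol: what matters is the allowance; take the barrier at B3LYP-D3(BJ)/def2-SVP of a next step computed alike and add the median of its class; the barrier at ωB97M-V/def2-TZVP should lie within 3.0 kcal/mol of that: the sum lay that near in eight of ten or more of the steps counted. 2.3 kcal/mol is this step's miss with nothing added, 2.2 kcal/mol its miss with the median added (76.6 kcal/mol gives 76.7 kcal/mol, against 78.9 kcal/mol at ωB97M-V/def2-TZVP); the second is within the allowance. This step is one of the 125 steps counted.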